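Notes to self on `C[c:9]1o[cH:2][c:4](N)[c:3]1C>>C[C:9]12O[CH:2]1[C:4](N)=[C:3]2C`. The forecaster's first thought on seeing the structures was that a stabilised five-membered ring would be traded for two small fused rings, and that this should cost a great deal of energy. The reactant is `C[c:9]1o[cH:2][c:4](N)[c:3]1C`, a five-membered ring with one oxygen, two methyl groups and an amino group. The product is `C[C:3]1=[C:4](N)[CH:2]2O[C:9]12C`. As drawn, C9-C2 forms across the oxygen, so C9, the oxygen and C2 make a three-membered ring. The four carbons C9, C2, C4 and C3 make a four-membered ring that shares the new bond with it.

The forecaster reasoned that the product would lie high above the reactant, since the ring's stabilisation would be gone and two small rings would share an edge. From that it inferred that the transition state should look like the product, with the new bond expected to be already short. The forecaster pictured the barrier as the reaction energy plus a small extra for the way back, and it thought that the reopening should cost little. The substituents were expected to matter only at the margin. The forecaster thought that the amino group on C4 would support both ends alike, so the barrier should come down only slightly through it. Its commitment was a very high barrier, a late transition state, and a new bond expected to be close to its final length.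

Now the calculation, geometry before energy. On the shape of the path, the path has a single stage. The optimised saddle point has C9-C2 measuring 1.96 Å at the transition state, against C9-C2 measuring 1.46 Å at the product end of the path. For that distance, the blind forecast of 1.78 Å for C9-C2 at the transition state was 0.18 Å too short.

How far have the bonds come at that point? A convention I need to keep in mind: the charges are IAO charges and the bond orders are of Wiberg's kind, in the IAO basis, at B3LYP-D3(BJ)/def2-SVP. The new bond shows a C9-C2 bond order of 0.46 at the transition state, and C9-C2 has made 40% of its change in bond order. Around the carbon frame the calculation finds a C9-C3 bond order of 1.05, a C4-C3 bond order of 1.54 and a C4-C2 bond order of 0.97. The two ends of the new bond carry charges worth noting down in pairs. One end is C9 with a charge of 0.17 e at the reactant end of the path, then C9 with a charge of 0.36 e at the transition state. The other end is C2 with a charge of -0.07 e at the reactant end of the path, then C2 with a charge of -0.27 e at the transition state. Where the saddle point sits along the path: the blind forecast that the transition state would be late does not hold: the transition state is central.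

Last, the energies. The convention for them: what follows is electronic energy at ωB97M-V/def2-TZVP on geometries from B3LYP-D3(BJ)/def2-SVP in the gas phase wherever nothing else is named, with each barrier counted from the minimum at the reactant end of the path. Between the two minima the computed result is a reaction energy of 56.4 kcal/mol in electronic energy between the minima at the two ends of the path at ωB97M-V/def2-TZVP//B3LYP-D3(BJ)/def2-SVP in the gas phase. The climb to the saddle point comes out as a barrier in electronic energy above the minimum at the reactant end of the path at ωB97M-V/def2-TZVP//B3LYP-D3(BJ)/def2-SVP in the gas phase that comes to 91.2 kcal/mol. At this level, the reopening costs more than the small extra that the forecaster pictured. The blind forecast of 68.0 kcal/mol for the barrier in electronic energy above the minimum at the reactant end of the path at ωB97M-V/def2-TZVP//B3LYP-D3(BJ)/def2-SVP in the gas phase was 23.2 kcal/mol too low.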